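On the three nitrogens of `C/[N:4]=[N+:2](\C)[N-:8]C(=O)C(F)F`, the groups can be read directly from the drawing. N4 carries a methyl group and N2 carries a methyl group, while N8 carries a carbonyl carbon, itself bonded to a carbon with two fluorines and a hydrogen. N2 bears the positive formal charge, N8 bears the negative one, and a double bond joins N4 to N2. This chain is common to all six members. Its partner is a terminal alkyne, `FC(F)[C:9]#[CH:3]` in the difluoromethyl member, in which C3 carries hydrogen and C9 carries the group that varies.

The whole step, as drawn for that member, is `C/[N:4]=[N+:2](\C)[N-:8]C(=O)C(F)F.FC(F)[C:9]#[CH:3]>>C[N:4]1[N:2](C)[N:8](C(=O)C(F)F)[C:9](C(F)F)=[CH:3]1`. Two bonds form, N4-C3 and N8-C9, and the reacting atoms N4, N2, N8, C9 and C3 form a ring of five atoms at the transition state. N4-N2 drops to a single bond. C3-C9, a triple bond in the alkyne, is a double bond in the ring. The product is drawn without formal charges, with its three nitrogens in an unbroken row, C3 joined to N4 and C9 joined to N8.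

The members differ at one place only. The difluoromethyl member has the alkyne just shown, the methylthio member has `[CH:3]#[C:9]SC`, the methoxy member `[CH:3]#[C:9]OC`, the bromo member `[CH:3]#[C:9]Br`, the methyl member `[CH:3]#[C:9]C` and the chloro member `[CH:3]#[C:9]Cl`. In every case the varied group stands directly on C9, a reacting atom, and one atom away from C3. In the product it occupies the ring position next to N8, the nitrogen with the carbonyl group.

Grouped by the atom bonded to C9, the six fall into three pairs. In one pair that atom is a carbon: in the difluoromethyl member it carries two fluorines and a hydrogen, in the methyl member three hydrogens. In a second pair a divalent atom links C9 to a methyl group, sulfur in the methylthio member and oxygen in the methoxy member. In the third pair a halogen is bonded to C9 and carries nothing further, bromine in the bromo member and chlorine in the chloro member. The drawings stop there. How high is the climb to the transition state in each member? Do the three pairs stand apart in that climb?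

For all that follows, the level is ωB97M-V/def2-TZVP//B3LYP-D3(BJ)/def2-SVP in the gas phase and the energies are given in electronic energy, unless something else is named; a barrier is counted from the separated molecules. Across the six members the calculation finds a range of 5.6 kcal/mol between the lowest and the highest value of the barrier in electronic energy above the separated molecules at ωB97M-V/def2-TZVP//B3LYP-D3(BJ)/def2-SVP in the gas phase in the series. Taking the alkynes in the sequence given above, the barrier in electronic energy above the separated molecules at ωB97M-V/def2-TZVP//B3LYP-D3(BJ)/def2-SVP in the gas phase for the methylthio member, 11.3 kcal/mol, is higher than that for the difluoromethyl member, 8.0 kcal/mol. The oxygen-linked group and the heavier halogen make the next comparison: the barrier in electronic energy above the separated molecules at ωB97M-V/def2-TZVP//B3LYP-D3(BJ)/def2-SVP in the gas phase for the bromo member, 13.2 kcal/mol, is higher than that for the methoxy member, 11.6 kcal/mol. The remaining carbon-bound group gives a barrier for the methyl member of 12.6 kcal/mol in electronic energy above the separated molecules at ωB97M-V/def2-TZVP//B3LYP-D3(BJ)/def2-SVP in the gas phase. The remaining halogen gives a barrier for the chloro member of 13.6 kcal/mol in electronic energy above the separated molecules at ωB97M-V/def2-TZVP//B3LYP-D3(BJ)/def2-SVP in the gas phase.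

Which other quantity changes from member to member along with these values? The question is best taken one quantity at a time, beginning with the energy of the whole step. Does the reaction energy go along with the barrier here? In rising order of the reaction energy in electronic energy between the separate, relaxed molecules of the two sides at ωB97M-V/def2-TZVP//B3LYP-D3(BJ)/def2-SVP in the gas phase: the methoxy member, -68.1 kcal/mol; the difluoromethyl member, -66.7 kcal/mol; the chloro member, -63.7 kcal/mol, and the bromo member, -63.5 kcal/mol, about the same; the methyl member, -62.0 kcal/mol, and the methylthio member, -61.1 kcal/mol, about the same. Among the six members, in six of the nine pairs that differ in both, the lower barrier in electronic energy above the separated molecules at ωB97M-V/def2-TZVP//B3LYP-D3(BJ)/def2-SVP in the gas phase goes with the lower reaction energy between the separate, relaxed molecules of the two sides, in the other three with the higher: the two do not go one way together; in one further pair the barrier differs though the reaction energy does not.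

Charges come next, and the bond orders are of Wiberg's kind, in the IAO basis and the charges are IAO charges, at B3LYP-D3(BJ)/def2-SVP. N8 carries the carbonyl group in every member and bears the negative formal charge as drawn. The optimised saddle points carry a charge of -0.25 e on N8 at the transition state of the difluoromethyl member, a charge of -0.28 e on N8 at the transition state of the methylthio member and a charge of -0.31 e on N8 at the transition state of the methoxy member. On the alkyne side there are two atoms to ask about. C3 is the carbon that bears hydrogen and takes up the bond from N4. In rising order of the charge on C3 at the transition state: the methoxy member, -0.29 e; the chloro member, -0.23 e, and the methyl member, -0.22 e, and the methylthio member, -0.22 e, and the bromo member, -0.21 e, about the same; the difluoromethyl member, -0.17 e. Among the six members, in five of the seven pairs that differ in both, the lower barrier in electronic energy above the separated molecules at ωB97M-V/def2-TZVP//B3LYP-D3(BJ)/def2-SVP in the gas phase goes with the less negative charge on C3 at the transition state, in the other two with the more negative: the two do not go one way together; in three further pairs the barrier differs though that charge does not. C9 bears the varied group itself and takes up the bond from N8. In rising order of the charge on C9 at the transition state: the methylthio member, -0.22 e; the bromo member, -0.16 e; the chloro member, -0.09 e; the difluoromethyl member, -0.05 e; the methyl member, 0.01 e; the methoxy member, 0.17 e. Among the six members, in five of the ten pairs that differ in both, the lower barrier in electronic energy above the separated molecules at ωB97M-V/def2-TZVP//B3LYP-D3(BJ)/def2-SVP in the gas phase goes with the more negative charge on C9 at the transition state, in the other five with the more positive: the two do not go one way together.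

The last question concerns the two new bonds, taken in one member from each pair. How far has each of them come at the saddle point? The transition state is early in all six members. In the pair bound through carbon, N4-C3 has covered 33% of the way to its product bond order at the transition state of the difluoromethyl member, and N8-C9 has covered 26% of the way to its product bond order. In the pair linked through a divalent atom, N4-C3 has covered 37% of the way to its product bond order at the transition state of the methylthio member, and N8-C9 has covered 19% of the way to its product bond order. In the halogen pair, N4-C3 has covered 30% of the way to its product bond order at the transition state of the chloro member, and N8-C9 has covered 25% of the way to its product bond order.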